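I start with what the forecaster could see. It had the drawn structures, the list of bonds that change, the level and the medium. It had no number from the calculation. I take the same position and read the drawing.

The reaction as drawn is `[H]/[N:7]=[C:9](\N)[CH2:4][CH2:2][CH:5](C)C>>N[C:9]([NH2:7])=[CH2:4].C[C:5](C)=[CH2:2]`.

I walk along the chain. N7 is double-bonded to C9. C9 also carries an amino group and C4. C4 is joined to C2, and C2 to C5. C5 carries two methyl groups and H5. One molecule goes in and two come out.

Now the bookkeeping. One bond forms: N7-H5. Two bonds break: C5-H5 and C2-C4. C9-N7 drops to a single bond. C9-C4 rises to a double bond, and so does C5-C2. Six atoms take part: N7, C9, C4, C2, C5 and H5. They make the ring of the transition state. I commit to that reading and move on.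

Now the forecaster's line of thought. The forecaster reasoned that cleaving an unactivated carbon-carbon single bond should be costly. It argued that the breaking bond was strong and that the new pi bond to C4 would form only as the fragments separated. The forecaster judged that the tertiary hydrogen on C5 and the amino group on C9 would help somewhat. It reasoned that the diamino alkene would be less stable than the amidine, so the step should be clearly uphill. The forecaster inferred a figure for the barrier from these points. The forecaster argued that an uphill step should place the saddle point late. It expected C2-C4 to be strongly stretched there. It expected N7-H5 to be fairly well formed, with H5 still partly bound to C5.

Time to open the calculation. Energies come first. Unless something else is named, an energy here is an electronic energy at ωB97M-V/def2-TZVP on geometries from B3LYP-D3(BJ)/def2-SVP in the gas phase, and a barrier is counted from the minimum at the reactant end of the path. How high is the climb? On the geometries optimised at B3LYP-D3(BJ)/def2-SVP, the saddle point's and those of the minima on both sides, the barrier in electronic energy above the minimum at the reactant end of the path in the gas phase comes to 56.1 kcal/mol at B3LYP-D3(BJ)/def2-SVP, 61.9 kcal/mol at M06-2X/def2-TZVP and 63.4 kcal/mol at ωB97M-V/def2-TZVP. The blind forecast of 53.0 kcal/mol for the barrier in electronic energy above the minimum at the reactant end of the path at ωB97M-V/def2-TZVP//B3LYP-D3(BJ)/def2-SVP in the gas phase was 10.4 kcal/mol too low.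

Next comes a reaction energy in electronic energy between the minima at the two ends of the path at ωB97M-V/def2-TZVP//B3LYP-D3(BJ)/def2-SVP in the gas phase that comes to 26.6 kcal/mol. How does the path run? The path has a single stage.

Now the geometry, one bond at a time. I begin with N7-H5. The optimised structures have N7-H5 at 1.02 Å at the product end of the path and N7-H5 at 1.17 Å at the transition state. The forecast of 1.25 Å for N7-H5 was 0.08 Å too long, which counts as a hit.

I turn to the carbon that gives up the hydrogen. There the calculation has C5-H5 at 1.11 Å at the reactant end of the path and C5-H5 at 1.54 Å at the transition state.

Then the bond that splits the skeleton. For this one I read C2-C4 at 1.54 Å at the reactant end of the path and C2-C4 at 2.06 Å at the transition state. The forecast of 2.20 Å for C2-C4 was 0.14 Å too long, which counts as a hit.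

Lengths are done, so I go to bond orders and charges. Bond orders are Wiberg bond orders in the IAO basis and charges are IAO charges, at B3LYP-D3(BJ)/def2-SVP. The three bonds that form or break carry an N7-H5 bond order of 0.60 at the transition state, a C5-H5 bond order of 0.29 and a C2-C4 bond order of 0.51. The three that only shift their order carry a C5-C2 bond order of 1.37, a C9-C4 bond order of 1.32 and a C9-N7 bond order of 1.34. I put the two breaking bonds side by side. The bond order of C5-H5 at the transition state, 0.29, is smaller than that of C2-C4, 0.51.

Charges, atom by atom. The migrating atom has H5 with a charge of 0.12 e at the reactant end of the path, next to H5 with a charge of 0.22 e at the transition state. Its new partner has N7 with a charge of -0.52 e at the reactant end of the path, next to N7 with a charge of -0.47 e at the transition state. Its old partner has C5 with a charge of -0.07 e at the reactant end of the path, next to C5 with a charge of -0.13 e at the transition state. The two carbons of the breaking bond come last. One has C4 with a charge of -0.26 e at the reactant end of the path, next to C4 with a charge of -0.35 e at the transition state. The other has C2 with a charge of -0.22 e at the reactant end of the path, next to C2 with a charge of -0.22 e at the transition state.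

Now the last question: how far has each bond come? I take the hydrogen's two bonds as a pair. N7-H5 stands at 66% of its change in bond order, and C5-H5 stands at 69% of its change in bond order. For the carbon-carbon bond, C2-C4 stands at 49% of its change in bond order. Set against that bond, N7-H5 is further along than C2-C4 at the transition state, and C5-H5 is further along than C2-C4 at the transition state. One figure remains: the three forming and breaking bonds have made 61% of their change in bond order on average at the transition state. The blind forecast that the transition state would be late holds: the saddle point is late.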